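Which groups sit on or next to the reacting atoms of `C/[CH:3]=[CH:2]/[CH:1]=[CH:6]\[C:7](C(F)(F)F)=[C:8]=O>>C[C@H:3]1[CH:2]=[CH:1][CH:6]=[C:7](C(F)(F)F)[C:8]1=O`? C3 carries a methyl group and one hydrogen, and its neighbour C2 carries one hydrogen. C8 is the central carbon of the ketene, double-bonded to oxygen and to C7. C7, next to it, carries the trifluoromethyl group.

As drawn, from left to right, this step is a six-electron ring closure of a dienylketene to a cyclohexa-2,4-dienone.

What stands on each side? On the left is an open chain, with a diene at the methyl end joined through C6 to the ketene at C7. On the right is a cyclic ketone with a six-membered carbon ring and two ring double bonds.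

Which bond is new? C8-C3 forms, and this closes the ring.

Which bonds are gone? No link between two atoms breaks, but three double bonds are lost. C2-C3 drops to a single bond, C6-C1 drops to a single bond, and C8-C7 drops to a single bond. C1-C2 rises to a double bond, and C7-C6 rises to a double bond.

What do the former chain ends look like in the product? C3 has four different partners, namely the methyl group, hydrogen, C2 and C8, and it is drawn as a stereocentre with one configuration. C8 is now a ketone carbon between C3 and C7.

One set of geometries, optimised at B3LYP-D3(BJ)/def2-SVP, serves both levels; the energies are electronic, in the gas phase; reaction energies are differences between the reactant and the product, each at its lowest located minimum.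

For this step the calculation gives a reaction energy of -24.7 kcal/mol at B3LYP-D3(BJ)/def2-SVP and of -21.2 kcal/mol at B3LYP-D3(BJ)/def2-TZVP: a shift of +3.5 kcal/mol.

Among the 127 steps counted for this class, shifts run from +2.5 kcal/mol to +4.2 kcal/mol in eight cases of ten, with a median of +3.3 kcal/mol; this step, one of those counted, lies inside that span.

For a further step in this class, add 3.3 kcal/mol to the value at B3LYP-D3(BJ)/def2-SVP, and the result estimates its reaction energy at B3LYP-D3(BJ)/def2-TZVP, give or take 0.9 kcal/mol, as far as that span reaches from the median; what the margin covers is the shift's spread among the counted steps, not the error of either level.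

On this step: -24.7 kcal/mol plus 3.3 kcal/mol gives -21.4 kcal/mol; the calculation at B3LYP-D3(BJ)/def2-TZVP has -21.2 kcal/mol, 0.2 kcal/mol away, inside the margin.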